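The question is which bonds change in the step `COC(=O)c1cc[c:7]([O:8]/[C:6](C(F)(F)F)=[N:3]/C)cc1>>COC(=O)c1cc[c:7]([N:3](C)[C:6](C(F)(F)F)=[O:8])cc1`, and what barrier the calculation gives for it. As drawn, from left to right, this step is a Chapman rearrangement.

C7-N3 has to be made and C7-O8 has to be broken. These are the only two bonds that form or break outright, and both involve the ring carbon C7. The other two changes lie in the side chain: O8-C6 rises to a double bond and C6-N3 drops to a single bond.

The reactant, `C/[N:3]=[C:6](/[O:8][c:7]1ccc(C(=O)OC)cc1)C(F)(F)F`, is an aryl imidate. Its benzene ring carries two groups in para positions: the methyl ester group on one carbon and O8 on the opposite carbon, C7. O8 bridges C7 and C6 through two single bonds. C6 bears the trifluoromethyl group and a double bond to N3, and N3 bears a methyl group. The reacting atoms run as a chain, C7, O8, C6, N3, and the new bond joins the two ends of that chain. None of these four atoms carries a hydrogen, and no formal charge is drawn anywhere. Every bond within the ester group and the trifluoromethyl group is the same on both sides of the arrow.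

The product, `COC(=O)c1cc[c:7]([N:3](C)[C:6](=[O:8])C(F)(F)F)cc1`, is a tertiary amide and an isomer of the reactant. The new C7-N3 bond puts nitrogen on the ring: N3 now bears C7, the methyl group and C6, and C6 is a carbonyl carbon with O8 as its oxygen.

Gas phase, electronic energies, barriers from the reactant at its lowest located minimum; the geometries come from B3LYP-D3(BJ)/def2-SVP. This step's barrier reads 44.8 kcal/mol at M06-2X/def2-TZVP and 41.1 kcal/mol at ωB97M-V/def2-TZVP, a move by -3.7 kcal/mol. For that change the class's median is -3.1 kcal/mol over 117 steps computed alike; eight of ten lie between -3.9 kcal/mol and -2.7 kcal/mol; this step lies inside that span. For a next step of this class computed alike: add the class's median to the barrier at M06-2X/def2-TZVP and allow for 0.8 kcal/mol: in eight of ten or more of these steps the sum lay that near the barrier at ωB97M-V/def2-TZVP. On this step itself 44.8 kcal/mol with the median added gives 41.7 kcal/mol, 0.6 kcal/mol from the 41.1 kcal/mol at ωB97M-V/def2-TZVP: within that allowance; taken as it is, the barrier at M06-2X/def2-TZVP misses that at ωB97M-V/def2-TZVP by 3.7 kcal/mol; this step is one of the 117 steps counted.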